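`[O:7]=[CH2:8].C=C(C)[CH:4]([NH2:9])[CH2:3]C`

The bonds of this step change in a ring of six reacting atoms at the saddle point, C8, C3, C4, N9, H9 and O7, and the reaction as drawn is `[O:7]=[CH2:8].C=C(C)[CH:4]([NH2:9])[CH2:3]C>>[H]/[N:9]=[CH:4]/C(=C)C.C[CH2:3][CH2:8][OH:7]`. The class of this step gathers steps that start from two molecules, drawn from a public data set and recomputed at one level, in each of which, as here, a carbon-carbon bond forms, a hydrogen-oxygen bond forms, a carbon-carbon bond breaks, a hydrogen-nitrogen bond breaks, a carbon-nitrogen single bond becomes a double bond and a carbon-oxygen double bond becomes a single bond. The sorting looks at the changing bonds and at which of them share an atom, at nothing beyond in the molecules; the members hold up to 10 non-hydrogen atoms.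

One molecule is formaldehyde, `[CH2:8]=[O:7]`, in which C8 carries two hydrogens and a double bond to O7. The other is a primary amine, `C=C(C)[CH:4]([NH2:9])[CH2:3]C`. Its C4 carries one hydrogen, the amino nitrogen N9, an isopropenyl group and C3, the methylene carbon of an ethyl group. N9 carries two hydrogens, and one of them is H9.

On the carbon side, C3-C4 breaks and C8-C3 forms, which hands the ethyl group from the amine carbon to the formaldehyde carbon. On the hydrogen side, H9-N9 breaks and O7-H9 forms, which hands H9 from nitrogen to oxygen. C8-O7 drops to a single bond, and C4-N9 rises to a double bond.

Two molecules result. One is a primary alcohol, `C[CH2:3][CH2:8][OH:7]`, with a new carbon-carbon bond between C3 and C8 and a hydroxyl group on C8. The other is an imine, `[H]/[N:9]=[CH:4]/C(=C)C`, in which C4 now bears one hydrogen, the isopropenyl group and a double bond to N9, and N9 now bears one hydrogen.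

In this class two molecules meet at the saddle point; level, geometries and harmonic frequencies: B3LYP-D3(BJ)/def2-SVP; ideal gases, 298.15 K, 1 atm each; barriers count from the separated molecules. To the electronic barrier are added the changes in zero-point energy and thermal enthalpy and the entropy term, which is minus the temperature times the change in entropy. This step's barrier is 52.3 kcal/mol in electronic energy and 64.0 kcal/mol in free energy: a correction of +11.7 kcal/mol. By itself the entropy term is +12.4 kcal/mol: two molecules that moved freely are one unit at the saddle point, and that motion is now vibration. Among 92 steps of this class the correction runs from +9.6 kcal/mol to +12.6 kcal/mol in four cases of five, with +11.3 kcal/mol as its median; the step told here lies inside that range. An estimate for a further step of the class: its electronic barrier and 11.3 kcal/mol on top, give or take 1.7 kcal/mol; at least four counted steps in five bear that out. For this step the sum is 63.6 kcal/mol, the computed barrier 64.0 kcal/mol: a gap of 0.4 kcal/mol, inside the margin. B3LYP-D3(BJ)/def2-SVP puts this step's electronic barrier too low: on the same geometries ωB97M-V/def2-TZVP gives 65.5 kcal/mol.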